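In `C[C:5](C[CH2:4][C:2](C)(O)[NH2:8])=[O:9]>>[H]/[N:8]=[C:2](\C)O.C[C:5]1([OH:9])C[CH2:4]1`, I have two bonds to make, C4-C5 and O9-H8, and two to break, C2-C4 and N8-H8.

I read the reactant next. C2 carries a methyl group, a hydroxyl group, the amino group with N8, and the chain that starts at C4. That chain runs from the methylene C4 through a second methylene to C5, the carbonyl carbon. C5 also bears a methyl group and the double bond to O9.

Now I follow the atoms. C4 leaves C2 and attaches to C5. H8 leaves N8 and attaches to O9. C2-N8 rises to a double bond. C5-O9 drops to a single bond. That splits the molecule in two. C2 keeps its methyl and hydroxyl groups, N8 keeps one hydrogen, and this half ends as `[H]/N=C(\C)O`. C5 keeps its methyl group, O9 stays on it as a hydroxyl group, and C5, C4 and the methylene between them close a ring of three carbons, `CC1(O)CC1`.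

All of this belongs to one step with one saddle point. There the reacting atoms C2, C4, C5, O9, H8 and N8 form a ring of six atoms. The saddle point and the minima on both sides were optimised at B3LYP-D3(BJ)/def2-SVP in the gas phase. Every other level here is a single point on those geometries.

Two things are open. How high is this saddle point above the reactant end? How far does that number differ from level to level?

What follows is electronic energy at B3LYP-D3(BJ)/def2-SVP in the gas phase wherever nothing else is named, with each barrier counted from the minimum at the reactant end of the path.

I take the other three levels one at a time. Going from B3LYP-D3(BJ)/def2-SVP to B3LYP/def2-SVP//B3LYP-D3(BJ)/def2-SVP, in electronic energy in the gas phase, moves the barrier, counted from the minimum at the reactant end of the path, by 0.4 kcal/mol, which counts as about the same. Next, going from B3LYP-D3(BJ)/def2-SVP to M06-2X/def2-TZVP//B3LYP-D3(BJ)/def2-SVP, in electronic energy in the gas phase, raises the barrier, counted from the minimum at the reactant end of the path, by 6.3 kcal/mol. Then, going from B3LYP-D3(BJ)/def2-SVP to ωB97M-V/def2-TZVP//B3LYP-D3(BJ)/def2-SVP, in electronic energy in the gas phase, raises the barrier, counted from the minimum at the reactant end of the path, by 7.7 kcal/mol.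

Now the barriers themselves, in the same order, with the geometry's own level at the head. With the saddle point and the minima on both sides kept as optimised at B3LYP-D3(BJ)/def2-SVP, the barrier in electronic energy above the minimum at the reactant end of the path in the gas phase comes to 67.7 kcal/mol at B3LYP-D3(BJ)/def2-SVP, 67.3 kcal/mol at B3LYP/def2-SVP, 74.0 kcal/mol at M06-2X/def2-TZVP and 75.4 kcal/mol at ωB97M-V/def2-TZVP.

The two ends of the path still need their number, and I keep the same order of levels. The calculation gives a 26.1 kcal/mol reaction energy in electronic energy between the minima at the two ends of the path at B3LYP-D3(BJ)/def2-SVP in the gas phase. Next comes a 22.0 kcal/mol reaction energy in electronic energy between the minima at the two ends of the path at B3LYP/def2-SVP//B3LYP-D3(BJ)/def2-SVP in the gas phase. After that stands a 23.5 kcal/mol reaction energy in electronic energy between the minima at the two ends of the path at M06-2X/def2-TZVP//B3LYP-D3(BJ)/def2-SVP in the gas phase. The final entry is a 25.6 kcal/mol reaction energy in electronic energy between the minima at the two ends of the path at ωB97M-V/def2-TZVP//B3LYP-D3(BJ)/def2-SVP in the gas phase.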